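`O=C1CC[N+:3](=[CH2:4])[N-:1]1.Fc1c(F)c(F)c([C:5]#[CH:7])c(F)c1F>>O=C1CC[N:3]2[CH2:4][C:5](c3c(F)c(F)c(F)c(F)c3F)=[CH:7][N:1]12`

`O=C1CC[N+:3](=[CH2:4])[N-:1]1.Brc1ccc([C:5]#[CH:7])cc1>>O=C1CC[N:3]2[CH2:4][C:5](c3ccc(Br)cc3)=[CH:7][N:1]12`

The two reactions drawn here belong to one class: read from left to right, each is a 1,3-dipolar cycloaddition of an azomethine imine to an alkyne.

The pentafluorophenyl member and the 4-bromophenyl member share one partner, the azomethine imine. It is a five-membered ring of N1, N3, two methylene carbons and a carbonyl carbon, and the carbonyl carbon is bonded to N1. N1 carries the formal negative charge and N3 the formal positive charge, and N3 also bears the exocyclic methylene carbon C4 through a double bond. The other partner in each member is a terminal alkyne: C7 carries a hydrogen, and C5 carries an aryl group. In both members two bonds form, C4-C5 and N1-C7, and no bond breaks. C4-N3, a double bond in the azomethine imine, is a single bond in the product; C5-C7, a triple bond in the alkyne, is a double bond in the product. The drawn product carries no formal charge on N1 or N3. The one group that is changed is the aryl group on C5, an atom that gains a bond: a phenyl ring with fluorine on all five free positions in the pentafluorophenyl member, and a phenyl ring with bromine opposite the point of attachment in the 4-bromophenyl member. Each product is a neutral bicycle of two five-membered rings that share both nitrogen atoms; the new ring runs N3, C4, C5, C7, N1, with the aryl group on C5 and a hydrogen on C7.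

The numbers compared are electronic energies at B3LYP-D3(BJ)/def2-SVP; one set of geometries, from the gas phase, serves both media; gaps of 1.0 kcal/mol or less are left uncalled; both members' barriers are counted from the separated molecules.

The pentafluorophenyl member's barrier stands at 3.2 kcal/mol and the 4-bromophenyl member's at 6.7 kcal/mol in the gas phase; the gap is 3.5 kcal/mol, and the lower barrier is the pentafluorophenyl member's.

For the pentafluorophenyl member the barrier in a conductor-like polarizable continuum model of acetonitrile is 9.2 kcal/mol, for the 4-bromophenyl member it is 12.0 kcal/mol; between the two lies a gap of 2.8 kcal/mol, the pentafluorophenyl member being the lower.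

From the gas phase to the conductor-like model of acetonitrile the pentafluorophenyl member's barrier moves by +6.0 kcal/mol and the 4-bromophenyl member's by +5.3 kcal/mol; the gap between the two, counted as the 4-bromophenyl member's barrier less the pentafluorophenyl member's, changes from +3.5 kcal/mol to +2.8 kcal/mol, by 0.7 kcal/mol.

Taking the counted pairs of the class together, 150 pairs of 171 reactions, the median size of a barrier's move is 3.3 kcal/mol, that of a gap's move 0.6 kcal/mol; 1.2 kcal/mol or less is the move of eight gaps in ten; of the 104 pairs with a called gap in the gas phase the order is the same in the conductor-like model of acetonitrile for 83, the other way round for none and too close to call for 21; this pair is among those counted.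

If a further pair of this class is in question, the gap in the conductor-like model of acetonitrile is estimated as the gap in the gas phase, plus or minus 1.2 kcal/mol in eight cases of ten; a barrier by itself moves by 3.3 kcal/mol in the median, at least twice as far as a gap (0.6 kcal/mol); what is counted is what the change of medium does to a pair's gap, not the error of the continuum model.

This pair's gap moves by 0.7 kcal/mol, within the allowance of 1.2 kcal/mol; and the order stands: the lower barrier is the pentafluorophenyl member's in the gas phase and in the conductor-like model of acetonitrile.

How often such an estimate holds was counted on some computed cases of the class; for further cases it may hold less often.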